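`Cc1ccc([C@@:3]2(C)[CH2:1][CH:7]=[N:4]2)cc1`

A: One group changes and nothing else. One member carries a 4-methylphenyl group on C3, `Cc1ccc([C@@:3]2(C)[CH2:1][CH:7]=[N:4]2)cc1`; the other carries a methoxy group on that atom, `CO[C@@:3]1(C)[CH2:1][CH:7]=[N:4]1`. A methyl group stays on C3 in both.

B: What do the drawn rings look like?

A: Both rings have four atoms. C3 is bonded to C1 and N4, C1 to C7, and C7 to N4 by a double bond.

B: And what happens to that ring?

A: It opens, as drawn for the 4-methylphenyl member: `Cc1ccc([C@@:3]2(C)[CH2:1][CH:7]=[N:4]2)cc1>>Cc1ccc(/[C:3](C)=[N:4]\[CH:7]=[CH2:1])cc1`. C1-C3 breaks. C1-C7 rises to a double bond, N4-C3 rises to a double bond, and C7-N4 drops to a single bond. The methoxy member has the same bond changes: `CO[C@@:3]1(C)[CH2:1][CH:7]=[N:4]1>>CO/[C:3](C)=[N:4]\[CH:7]=[CH2:1]`.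

B: Where does the varied group sit relative to those bonds?

A: On C3 itself, an atom that loses a bond. It is directly attached to one end of the breaking bond, C1-C3.

B: That leaves three questions. What does the swap do to the barrier? What does it do to the breaking bond at the saddle point? Where does each step end?

A: Start with the barrier. For the energies here, barriers are counted from the reactant at its lowest located minimum; unless something else is named they are given in electronic energy, in the gas phase, at ωB97M-V/def2-TZVP//B3LYP-D3(BJ)/def2-SVP. In the calculation, going from the 4-methylphenyl member to the methoxy member lowers the barrier in electronic energy above the reactant at its lowest located minimum at ωB97M-V/def2-TZVP//B3LYP-D3(BJ)/def2-SVP in the gas phase by 2.4 kcal/mol, from 37.4 kcal/mol to 35.0 kcal/mol.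

B: Now the two transition states. The group stands on C3. The next bond to ask about is C1-C3. How stretched is it in each member?

A: One definition for the bonds: by bond order is meant the Wiberg bond order in the IAO basis, at B3LYP-D3(BJ)/def2-SVP. As for the length of the breaking bond, C1-C3 at the transition state of the 4-methylphenyl member, 2.17 Å, and that bond at the transition state of the methoxy member, 2.17 Å, are about the same.

B: And where does each saddle point stand along its path?

A: On that question, the transition state is central in both members.

B: Then the ends of the two steps. What do the products look like?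

A: Both are open chains, `[CH2:1]=[CH:7]/[N:4]=[C:3](/C)c1ccc(C)cc1` and `[CH2:1]=[CH:7]/[N:4]=[C:3](/C)OC`. The atoms run C3, N4, C7, C1, with a methylene end at C1. For the energy of the whole step, the reaction energy in electronic energy between the separate, relaxed molecules of the two sides at ωB97M-V/def2-TZVP//B3LYP-D3(BJ)/def2-SVP in the gas phase for the methoxy member, -10.1 kcal/mol, is lower than that for the 4-methylphenyl member, -4.8 kcal/mol.

B: What do the two barriers look like at the level of the geometries?

A: There, the barrier in electronic energy above the reactant at its lowest located minimum at B3LYP-D3(BJ)/def2-SVP in the gas phase for the 4-methylphenyl member, 32.8 kcal/mol, is higher than that for the methoxy member, 30.7 kcal/mol.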